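Which groups sit on or next to the reacting atoms in `C[Se@@:9]([CH2:7][C:3](c1cccc(C#N)c1)=[CH2:1])=[O:4]>>C[Se:9][O:4][CH2:1][C:3](c1cccc(C#N)c1)=[CH2:7]`?

As drawn, from left to right, this step is a [2,3]-sigmatropic rearrangement of an allylic sulfoxide or selenoxide (the Mislow-Evans type). In the reactant, selenium Se9 carries a methyl group, the oxygen O4 through a drawn double bond, and the methylene carbon C7. C7 is bonded to C3. C3 bears a phenyl ring with a cyano group in the meta position, and it is double-bonded to the terminal methylene carbon C1. Se9 is drawn with a defined configuration.

Which bonds change between these atoms? C1-O4 forms and C7-Se9 breaks. C3-C7 rises to a double bond, C1-C3 drops to a single bond, and Se9-O4 drops to a single bond.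

What is the product? It is an open chain in which O4 bridges Se9 and C1, and Se9 is bonded to its methyl carbon and O4 alone, with no configuration drawn. C7 is now the terminal methylene carbon on C3.

What do the reacting atoms form at the saddle point? In the calculation, C1, C3, C7, Se9 and O4 form a ring of five atoms there.

All barriers rest on electronic energies from B3LYP-D3(BJ)/def2-SVP; every structure stays as optimised in the gas phase; a solvent model changes the energy alone; the zero of every barrier is the reactant at its lowest located minimum.

For this step a barrier of 10.6 kcal/mol in the gas phase stands beside one of 12.5 kcal/mol in a conductor-like polarizable continuum model of acetonitrile: the change of medium shifts the barrier by +1.9 kcal/mol.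

With 157 steps of this class counted, the median of the shifts is +2.8 kcal/mol, and +1.9 kcal/mol to +3.4 kcal/mol is the span of eight in ten; this step is one of the counted; it lies at the lower edge of that span.

With a further step of the class in view, to get the barrier in the conductor-like model of acetonitrile, add 2.8 kcal/mol to the one in the gas phase; the margin on that is 0.9 kcal/mol (so far does the span reach from its median); what the margin covers is the shift's spread among the counted steps, not a model's error.

Carried out on this step, the rule gives 10.6 kcal/mol plus 2.8 kcal/mol, that is 13.4 kcal/mol; the barrier computed in the conductor-like model of acetonitrile is 12.5 kcal/mol; the gap, 0.9 kcal/mol, lies inside the margin; had nothing been added, 1.9 kcal/mol would lie between the two.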